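Two bonds have to break in `CC(C)C[C@@H:7]1[CH:3]=[CH:6][CH2:2][S:1]1(=O)=O>>CC(C)C/[CH:7]=[CH:3]\[CH:6]=[CH2:2].O=[S:1]=O`, C7-S1 and C2-S1, and three carbon-carbon bonds change their order: C7-C3, C3-C6 and C6-C2. As drawn, from left to right, this step is a cheletropic loss of sulfur dioxide from a 3-sulfolene to a diene. The reactant is a five-membered ring made up of S1, C7, C3, C6 and C2. S1 carries two oxygen atoms, each drawn with a double bond, and is joined to carbon on two sides, to C7 and to C2. C7 is a stereocentre: beyond S1 and C3 it carries one hydrogen and an isobutyl side chain, attached through that chain's methylene carbon. C2 is a methylene group with two hydrogens, standing between S1 and C6. C3 and C6 each carry one hydrogen and share the one carbon-carbon double bond of the ring. The two carbons bonded to sulfur thus differ as drawn: one bears the side chain, the other bears hydrogens alone. Both bonds to S1 break in this step, so the ring opens and S1 leaves with its two oxygens as sulfur dioxide, `O=S=O`. C7-C3 rises to a double bond, C6-C2 rises to a double bond, and C3-C6 drops to a single bond. What remains is the open-chain diene `[CH2:2]=[CH:6]/[CH:3]=[CH:7]\CC(C)C`: C7 is no longer a stereocentre and bears one hydrogen and the side chain, C2 is now a methylene end, and the new C7-C3 double bond is drawn cis, with the side chain and C6 on the same side. The geometries come from B3LYP-D3(BJ)/def2-SVP; the barriers, electronic energies in the gas phase, count from the reactant at its lowest located minimum. This step's barrier is 24.7 kcal/mol at B3LYP-D3(BJ)/def2-SVP and 28.4 kcal/mol at B3LYP-D3(BJ)/def2-TZVP: it moves by +3.7 kcal/mol. In its class, 477 steps computed alike, the same change comes to +5.2 kcal/mol in the median and to between +3.7 kcal/mol and +6.3 kcal/mol in eight of ten: this step lies at the lower edge of that span. A next step of this class computed alike: its barrier at B3LYP-D3(BJ)/def2-SVP plus the class's median, give or take 1.5 kcal/mol, is what to expect at B3LYP-D3(BJ)/def2-TZVP: it held in eight of ten or more of these steps. On this step itself 24.7 kcal/mol with the median added gives 29.9 kcal/mol, 1.5 kcal/mol from the 28.4 kcal/mol at B3LYP-D3(BJ)/def2-TZVP: within that allowance. On the same geometries the more reliable ωB97M-V/def2-TZVP gives this step a barrier of 37.9 kcal/mol.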